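Which bonds change in `C[C:3](=O)[O:6]/[CH:5]=[N:2]/c1cccc(C(F)(F)F)c1>>C[C:3](=O)[N:2](c1cccc(C(F)(F)F)c1)[CH:5]=[O:6]`, and what does each side of this step look like?

N2-C3 has to be made and O6-C3 has to be broken. The step drawn here, read from left to right, is a Mumm rearrangement.

Start on the left, with the reactant, an isoimide. C3 is a carbonyl carbon: it carries a methyl group and a doubly bonded oxygen, and its third partner is O6. O6 is an oxygen with two single bonds, one to C3 and one to C5. C5 carries one hydrogen and is joined to N2 by a double bond. N2 has C5 as one partner and a benzene ring as the other, and that ring carries a trifluoromethyl group meta to N2. Read along the molecule, C3, O6, C5 and N2 form a chain of four atoms, and the two ends of that chain are the atoms joined by the new bond.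

Now the right side, where the product is an imide and an isomer of the reactant. N2 is the centre of the molecule, with three single bonds: one to C3, one to C5 and one to the benzene ring. C5-O6 rises to a double bond, and C5-N2 drops to a single bond. C5 is a formyl carbon, with O6 as its carbonyl oxygen. C3 is the carbonyl carbon of an acetyl group on N2.

One set of geometries, optimised at B3LYP-D3(BJ)/def2-SVP, serves both levels; a reaction energy is the difference between the reactant and the product, each at its lowest located minimum; electronic energies in the gas phase are used throughout. At B3LYP-D3(BJ)/def2-SVP this step's reaction energy is -12.8 kcal/mol; at ωB97M-V/def2-TZVP it is -11.1 kcal/mol; the shift is +1.7 kcal/mol. In this class, with 147 steps counted, the shift has its median at +2.3 kcal/mol; +1.5 kcal/mol to +3.1 kcal/mol holds eight of ten; among those counted, this step lies inside that span. Given a further step of the class, the estimate of the reaction energy at ωB97M-V/def2-TZVP is the value at B3LYP-D3(BJ)/def2-SVP plus 2.3 kcal/mol, allowing 0.8 kcal/mol, that span's farthest reach from its median; the margin is on the shift between the two levels alone, not on how accurate either level is. Applied to this step, the rule turns -12.8 kcal/mol into -10.5 kcal/mol (plus 2.3 kcal/mol); at ωB97M-V/def2-TZVP the calculation gives -11.1 kcal/mol; the two values lie 0.6 kcal/mol apart, inside the margin.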